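`COC(=O)[CH:1]=[N+:5]=[N-:2].C/[N:9]=[CH:4]/CC(F)F`

The ring in which the bonds change is built from five atoms, C1, N5 and N2 of one molecule and N9 and C4 of the other, in `COC(=O)[CH:1]=[N+:5]=[N-:2].C/[N:9]=[CH:4]/CC(F)F>>COC(=O)[C@@H:1]1[N:5]=[N:2][N:9](C)[C@@H:4]1CC(F)F`.

The step drawn here, read from left to right, is a 1,3-dipolar cycloaddition of a diazo compound to an imine.

What are the two molecules on the left? `COC(=O)[CH:1]=[N+:5]=[N-:2]` is the diazo compound: a chain of C1, N5 and N2, with a double bond from C1 to N5 and another from N5 to N2, a formal positive charge on N5 and a formal negative charge on N2. A methyl ester group stands on C1. `C/[N:9]=[CH:4]/CC(F)F` is the imine, with a double bond between C4 and N9. N9 carries a methyl group, and C4 carries a difluoroethyl group.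

What stands on the right? `COC(=O)[C@@H:1]1[N:5]=[N:2][N:9](C)[C@@H:4]1CC(F)F` is one neutral molecule with a single ring of five atoms, three of them nitrogens in a row. The formal charges of N5 and N2 are gone from it. C1 and C4 are both drawn as stereocentres.

Which bonds are new? Two bonds form. C1-C4 joins the diazo carbon to the imine carbon, and N2-N9 joins the end nitrogen of the diazo chain to the imine nitrogen.

Which bonds are gone? No link between two atoms is lost outright. C1-N5 drops to a single bond, and C4-N9 drops to a single bond.

Both reaction energies are taken between the separate, relaxed molecules of the two sides, the reactant side's energy being taken off the product side's; throughout this class two molecules become one; geometries, harmonic frequencies and energies are all computed at B3LYP-D3(BJ)/def2-SVP in the gas phase. This step's reaction energy is -20.3 kcal/mol in electronic energy and -15.5 kcal/mol with zero-point energy: a correction of +4.8 kcal/mol. The correction is a change in zero-point energy, the energy that every vibration keeps even at absolute zero: two molecules end as one, so free motion has turned into further vibrations, and the product side holds more zero-point energy. Over 22,029 computed steps of every class in which two molecules become one (up to 28 non-hydrogen atoms), +4.5 kcal/mol is the median correction, and from +3.4 kcal/mol to +5.6 kcal/mol lie four in five; without a class to go by, the estimate is the electronic reaction energy plus 4.5 kcal/mol, give or take 1.1 kcal/mol. That count is mostly of cycloadditions, though, and a whole class of any kind can lie outside its margin. The 68 steps counted for this class have their median correction at +4.9 kcal/mol, and four in five of the corrections lie between +4.3 kcal/mol and +5.5 kcal/mol; this step's own correction lies inside that range. With the class known, add 4.9 kcal/mol to a further step's electronic reaction energy to get the one with zero-point energy, with a margin of 0.6 kcal/mol, that range's farthest reach from its median; such a margin covers the correction alone and says nothing of how accurate either reaction energy is. Worked on this step, the rule by the count of molecules gives -15.8 kcal/mol; computed: -15.5 kcal/mol; 0.3 kcal/mol apart, inside the count's margin of 1.1 kcal/mol. The class's rule on this step: -20.3 kcal/mol plus 4.9 kcal/mol gives -15.4 kcal/mol, 0.1 kcal/mol from the computed -15.5 kcal/mol, inside the class's margin of 0.6 kcal/mol; the nearer estimate is the class's.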